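What is the barrier of the step `C1CC1[C:1]([CH:2]=[CH2:4])=[CH2:5].CC(=O)OC[CH:9]=[O:6]>>CC(=O)OC[C@H:9]1[CH2:4][CH:2]=[C:1](C2CC2)[CH2:5][O:6]1`, and how does its value change with the level of theory? In the diene, C1 carries the cyclopropyl group and is bonded to C2 and to the methylene end C5, while C2 is bonded to the methylene end C4. In the aldehyde, C9 is double-bonded to O6 and carries the acetoxymethyl group. The drawn product needs two new bonds, so C4-C9 forms and C5-O6 forms. C9-O6, C1-C5 and C4-C2 each drop to a single bond, and C2-C1 rises to a double bond, in a product ring of six atoms. As drawn, from left to right, this step is a hetero-Diels-Alder reaction of a diene with a heterodienophile.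

From the structures, the forecaster reasoned that the cyclopropyl group on C1 would act as a mild donor and help the pairing with an electrophilic aldehyde. It reasoned that the acetoxymethyl group should make C9 more electrophilic and should lower the barrier. Against that, the forecaster argued that oxygen bonding at C5 would be a poor polarity match for a donor on C1. The forecaster assumed that the diene would have to pay for reaching its reactive planar conformation. The forecaster judged that trading a strong carbonyl pi bond for a carbon-oxygen single bond would hold the barrier up and would make the reaction release less energy than a carbocyclic ring closure. It expected the energy release to come from converting two pi bonds into two sigma bonds.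

To put a number on the step, unless something else is named, an energy here is an electronic energy at ωB97M-V/def2-TZVP on geometries from B3LYP-D3(BJ)/def2-SVP in the gas phase and a barrier is counted from the separated molecules. The path computed for this step runs through the exo saddle point, though the endo one is lower in energy. The calculation finds a barrier of 25.9 kcal/mol above the separated molecules, in electronic energy at ωB97M-V/def2-TZVP//B3LYP-D3(BJ)/def2-SVP in the gas phase. The blind forecast of 25.0 kcal/mol for the barrier in electronic energy above the separated molecules at ωB97M-V/def2-TZVP//B3LYP-D3(BJ)/def2-SVP in the gas phase turned out 0.9 kcal/mol too low, which counts as a hit.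

The level of theory is the next thing to vary. Side by side, one set of structures, the saddle point and the minima on both sides as optimised at B3LYP-D3(BJ)/def2-SVP, gives a barrier in electronic energy above the separated molecules in the gas phase of 18.2 kcal/mol at B3LYP-D3(BJ)/def2-SVP, 17.6 kcal/mol at B3LYP-D3(BJ)/6-31G(d), 21.0 kcal/mol at M06-2X/6-31G(d), 20.8 kcal/mol at PBE0-D3(BJ)/def2-TZVP and 25.9 kcal/mol at ωB97M-V/def2-TZVP. Each value can then be set against the one from the level of the geometries. Staying with the same functional, going from B3LYP-D3(BJ)/def2-SVP to B3LYP-D3(BJ)/6-31G(d)//B3LYP-D3(BJ)/def2-SVP, in electronic energy in the gas phase, moves the barrier, counted from the separated molecules, by 0.6 kcal/mol: the two values count as about the same. Next, going from B3LYP-D3(BJ)/def2-SVP to M06-2X/6-31G(d)//B3LYP-D3(BJ)/def2-SVP, in electronic energy in the gas phase, raises the barrier, counted from the separated molecules, by 2.8 kcal/mol. Likewise, going from B3LYP-D3(BJ)/def2-SVP to PBE0-D3(BJ)/def2-TZVP//B3LYP-D3(BJ)/def2-SVP, in electronic energy in the gas phase, raises the barrier, counted from the separated molecules, by 2.6 kcal/mol.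

Where the step leads comes at the end. The step has a reaction energy of -26.2 kcal/mol between the minima at the two ends of the path, in electronic energy at ωB97M-V/def2-TZVP//B3LYP-D3(BJ)/def2-SVP in the gas phase. The same path shows a reaction energy of -24.9 kcal/mol between the minima at the two ends of the path, in electronic energy at B3LYP-D3(BJ)/def2-SVP in the gas phase. The two sides have a reaction energy of -28.5 kcal/mol between the separate, relaxed molecules of the two sides, in electronic energy at ωB97M-V/def2-TZVP//B3LYP-D3(BJ)/def2-SVP in the gas phase. The blind forecast of -21.0 kcal/mol for the reaction energy in electronic energy between the separate, relaxed molecules of the two sides at ωB97M-V/def2-TZVP//B3LYP-D3(BJ)/def2-SVP in the gas phase turned out 7.5 kcal/mol too high.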